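Which bonds are made and broken in `O=[C:7]1[CH2:8][C@:2](c2ccoc2)(C(F)(F)F)[O:1]1>>O=[C:7]=[O:1].FC(F)(F)[C:2](c1ccoc1)=[CH2:8]`, and what stands on each side of this step?

As drawn, from left to right, this step is a loss of carbon dioxide from a beta-lactone ([2+2] cycloreversion to an alkene).

C8-C7 and C2-O1 break, and these are the two bonds lost from the ring. C8-C2, a single bond in the reactant, rises to a double bond, and O1-C7 rises to a double bond as well; no atom pair that is unbonded on the left becomes bonded on the right. The reactant `O=[C:7]1[CH2:8][C@:2](c2ccoc2)(C(F)(F)F)[O:1]1` is a four-membered ring. In it, O1 links C2 to C7, C7 is a carbonyl carbon with an oxygen outside the ring, and C8 is a methylene carbon between C7 and C2. C2 bears a trifluoromethyl group and a furan ring, attached through a furan carbon that has no bond to the furan oxygen; with O1 and C8 these make four different partners, and C2 is a stereocentre as drawn. On the product side stand two separate molecules. One, `O=[C:7]=[O:1]`, is carbon dioxide, in which C7 holds O1 and the carbonyl oxygen by two double bonds. The other, `[CH2:8]=[C:2](c1ccoc1)C(F)(F)F`, is an alkene with a methylene end at C8; its other end, C2, carries the trifluoromethyl group and the furan ring.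

The comparison is of electronic energies in the gas phase; the two levels differ in how the energy is computed, not in the structures: the geometries are those of B3LYP-D3(BJ)/def2-SVP; reaction energies are differences between the separate, relaxed molecules of the two sides. From B3LYP/def2-SVP to B3LYP-D3(BJ)/def2-SVP this step's reaction energy goes from -15.9 kcal/mol to -12.0 kcal/mol; that is a shift of +3.9 kcal/mol. For this class (172 counted steps), the same change of level shifts the reaction energy by +4.2 kcal/mol in the median, by +3.4 kcal/mol to +4.8 kcal/mol in eight of ten; among those counted, this step lies inside that span. For a further step in this class, add 4.2 kcal/mol to its reaction energy at B3LYP/def2-SVP to estimate the one at B3LYP-D3(BJ)/def2-SVP, allowing 0.8 kcal/mol (how far that span reaches from its median); it is the shift's spread that the margin measures: how near either level comes to the true value is another matter. On this step: -15.9 kcal/mol plus 4.2 kcal/mol gives -11.7 kcal/mol; the calculation at B3LYP-D3(BJ)/def2-SVP has -12.0 kcal/mol; the two values lie 0.3 kcal/mol apart, inside the margin; without the median shift the two values lie 3.9 kcal/mol apart.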